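`C[C:8](C)=[C:4]=O.Cl[C:9]#[CH:3]>>C[C:8]1(C)[C:4](=O)[CH:3]=[C:9]1Cl`

`C[C:8](C)=[C:4]=O.C[Si](C)(C)[C:9]#[CH:3]>>C[Si](C)(C)[C:9]1=[CH:3][C:4](=O)[C:8]1(C)C`

Each of the two reactions drawn here, read from left to right, is a [2+2] cycloaddition of a ketene with an alkyne to a cyclobutenone.

Both reactions start from the same ketene, dimethylketene: C4 carries the oxygen and is double-bonded to C8, and C8 carries two methyl groups. Both use a terminal alkyne as the partner, with a hydrogen on C3 and a substituent on C9. The new bonds are the same in each case: C8-C9 forms and C4-C3 forms, tying the two ketene carbons to the two alkyne carbons. No bond breaks outright. C8-C4 drops to a single bond, and the triple bond C3-C9 ends up as a double bond.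

The one thing changed is the substituent on C9. In the chloro member it is a chlorine atom; in the trimethylsilyl member it is a silicon carrying three methyl groups, attached to C9 through that silicon. In both members the group sits directly on a reacting atom, one that gains a bond in the ring closure.

Each product has a four-membered ring holding a ketone and one double bond. Going round the ring, C8 holds the two methyl groups, C4 the oxygen, C3 its hydrogen, and C9 the chlorine or the trimethylsilyl group.

Both levels are asked on one set of geometries, optimised at B3LYP-D3(BJ)/def2-SVP; the numbers compared are electronic energies in the gas phase; both members' barriers are counted from the separated molecules; no lower barrier is named where the two lie within 1.0 kcal/mol.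

For the chloro member the barrier at M06-2X/def2-TZVP is 29.4 kcal/mol, for the trimethylsilyl member it is 24.2 kcal/mol; between the two lies a gap of 5.2 kcal/mol, the trimethylsilyl member being the lower.

At ωB97M-V/def2-TZVP, the chloro member has a barrier of 29.7 kcal/mol and the trimethylsilyl member one of 23.9 kcal/mol; between the two lies a gap of 5.8 kcal/mol, the trimethylsilyl member being the lower.

Going from M06-2X/def2-TZVP to ωB97M-V/def2-TZVP, the barrier of the chloro member moves by +0.3 kcal/mol, that of the trimethylsilyl member by -0.3 kcal/mol; the trimethylsilyl member's barrier less the chloro member's makes a gap of -5.2 kcal/mol before the change and of -5.8 kcal/mol after, a move of 0.6 kcal/mol.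

Across 68 counted pairs of 57 reactions in this class, by size, the median move is 0.6 kcal/mol for a barrier and 0.5 kcal/mol for a gap, and eight gaps of ten move by 1.2 kcal/mol or less; among the 56 pairs with a called gap at M06-2X/def2-TZVP the order is the same at ωB97M-V/def2-TZVP for 56, the other way round for none and too close to call for none; this pair is among those counted.

If a further pair of this class is in question, the gap at ωB97M-V/def2-TZVP is estimated as the gap at M06-2X/def2-TZVP, plus or minus 1.2 kcal/mol in eight cases of ten; against a gap's 0.5 kcal/mol, a barrier's own median move is 0.6 kcal/mol: more, but not twice as much; these numbers are on the change of level alone, not on how true either level is.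

This pair's own move of the gap, 0.6 kcal/mol, lies within the 1.2 kcal/mol of eight in ten; the order of the two holds, with the trimethylsilyl member the lower at M06-2X/def2-TZVP as at ωB97M-V/def2-TZVP.

How often such an estimate holds was counted on some computed cases of the class; for further cases it may hold less often.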